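`C[C:10]1=[C:11]=[CH:4]1` and `C[CH:9]1N[CH2:8]1` go into the first reaction. The former is a three-membered ring of carbon atoms: C10 carries a methyl group, C4 carries one hydrogen, and C11 carries no substituent at all, just a double bond to C10 and a double bond to C4. C10 and C4 are joined by a single bond. So two double bonds meet on C11. The other molecule is a three-membered ring too, made of C8, C9 and one nitrogen. C9 carries a methyl group and a hydrogen, C8 is a methylene, and the nitrogen bears one hydrogen. C8 and C9 are bonded directly to each other, and each is bonded to the nitrogen.

`C/[C:12]([O:13]N)=[C:1](\C)[CH:2]=O` is all that goes into the second reaction. It is one open chain with no ring in it. C12 and C1 are joined by a double bond. C12 carries a methyl group and O13, and O13 in turn carries an amino group, so a nitrogen-oxygen bond sits at the end of that branch. C1 carries the other methyl group and C2. C2 is the carbon of a formyl group: one hydrogen and a double bond to an oxygen that has no label. Reading along the backbone gives O13, C12, C1, C2, four atoms in a row.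

Now what changes in the first reaction. `C[C:10]1=[CH:4][C:11]12[CH2:8]N[CH:9]2C` is what comes out, one molecule holding every atom of the two that went in. C9-C11 forms and C8-C11 forms, and C9-C8 breaks. Reading the product, C11, C8, the nitrogen and C9 now make a four-membered ring. C10-C11 drops to a single bond, C4-C11 drops to a single bond, and C10-C4 rises to a double bond. The carbon ring is still three-membered, still C10, C4 and C11, now with one double bond in it, and that double bond no longer touches C11. C11 ends with four single bonds, to C10, C4, C8 and C9, and it is the one atom shared by the two rings, a spiro centre. The methyl groups on C10 and C9 stay where they were, and the nitrogen keeps its hydrogen and its bonds to C8 and C9. New at the end are the four-membered nitrogen ring and the spiro junction.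

The second reaction goes the other way in its molecule count: one goes in, and `C[C:12]#[C:1]C` and `N[O:13][CH:2]=O` come out. C2-O13 forms, C1-C2 breaks and C12-O13 breaks. C12-C1 rises to a triple bond. The hydrocarbon is just C12 and C1 joined by that triple bond, with a methyl group on each. The other product keeps the amino group on O13, and O13 now sits on C2, which still has its hydrogen and its doubly bonded oxygen. O13 has traded C12 for C2. In the calculation the reacting atoms form a ring of four atoms at the transition state, and those four are O13, C12, C1 and C2.

Side by side, the drawings share a few things. Each reaction breaks one carbon-carbon bond. Each carries two methyl groups through unchanged, and in each a nitrogen keeps all its bonds. No atom in any drawing bears a formal charge. The differences are plain too, and there are several. The first reaction starts from rings and ends in rings, while the second has no ring in any drawn species. The first reaction makes two carbon-carbon bonds; the second makes one carbon-oxygen bond and breaks another. Counting molecules and checking the atoms at the reacting bonds, the first reaction starts from two molecules, the second reaction from one; in neither is a hydrogen among the atoms whose bonds form or break.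

The level is ωB97M-V/def2-TZVP on geometries from B3LYP-D3(BJ)/def2-SVP in the gas phase throughout; the first reaction's barriers are counted from the separated molecules, the second's from the minimum at the reactant end of the path. Zero-point and thermal terms come from a frequency calculation at B3LYP-D3(BJ)/def2-SVP, at 298.15 K. I keep the drawings' order: ring pair, then chain.

The first reaction's barrier in kcal/mol: electronic energy 58.8; with zero-point energy 58.7; enthalpy 58.2; free energy (harmonic, 1 atm) 71.0; free energy (low modes after Grimme, 1 M) 69.1.

For the second reaction, in kcal/mol: 73.1 in electronic energy, 70.4 with zero-point energy, 70.3 as an enthalpy, 70.8 as a free energy (harmonic, 1 atm), 70.6 as a free energy (low modes after Grimme, 1 M).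

Two separate rings meet in the first reaction, and one chain stands alone in the second. At 298.15 K a move of the standard state from 1 atm to 1 M takes 1.9 kcal/mol (RT ln 24.46) off a free-energy barrier where two molecules become one saddle point, as in the first reaction; where one species goes in, as in the second reaction, it changes nothing. What is left of the last step once the standard state is set aside, about -0.1 in the first reaction and about -0.2 kcal/mol in the second, is the low modes' treatment after Grimme.

Back to the drawings, spiro product on one side and splitting chain on the other: in electronic energy the second reaction's barrier is the higher by 14.3 kcal/mol, in free energy (low modes after Grimme, 1 M) by 1.5 kcal/mol: the gap has shrunk by 12.8 kcal/mol. One reaction joins a three-membered carbon ring to a three-membered nitrogen ring; the other pulls one chain apart into two molecules. Counted as the first reaction's barrier less the second's, the gap goes from -14.3 kcal/mol in electronic energy to -1.5 kcal/mol in free energy (low modes after Grimme, 1 M); of this change by +12.8 kcal/mol, zero-point energy gives +2.6, the step to enthalpy -0.4, the step to free energy +12.3 and the last step -1.7 kcal/mol. Of the four steps the step to free energy moves the gap most; the parts of the step to free energy and of the last step have opposite signs.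

Taking the ring pair and the lone chain side by side, from enthalpy to free energy (harmonic, 1 atm) the first reaction's barrier shifts by +12.8 and the second reaction's by +0.5 kcal/mol; 12.3 kcal/mol lies between the two steps, and the higher one is the first reaction's. The two rings of the first reaction are separate molecules at the start and one structure at the saddle point. Of the first reaction's step of +12.8 kcal/mol from enthalpy to free energy (harmonic, 1 atm), translation gives +10.7, rotation +5.5, the vibrations -3.4 kcal/mol. In the second reaction, one molecule goes in and it is still one structure at its saddle point. The second reaction's step from enthalpy to free energy (harmonic, 1 atm), +0.5 kcal/mol, by its parts: 0.0 from translation, +0.1 from rotation, +0.4 kcal/mol from vibrations. With two rings going in on one side and one chain on the other, of the two steps from enthalpy to free energy, the motion of whole molecules (translation and rotation) gives +16.2 in the first reaction and +0.1 kcal/mol in the second reaction: in the first reaction the vibrations give back a part of what the lost motion costs. My pair has the two rings in one reaction and the single chain in the other, and the step from enthalpy to free energy is the higher for the reaction from two molecules, as in 100 of 100 pairs of this kind. Two molecules that move and turn freely become one structure at the saddle point; motions of whole molecules become vibrations, entropy is lost, and at 298.15 K that loss raises the free-energy barrier.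

Finally, for the ring pair and the splitting chain, with zero-point energy the second reaction's barrier changes by -2.7 and the first reaction's by -0.1 kcal/mol: the lower step, by 2.6 kcal/mol, is the second reaction's.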